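How close does a forecast made from the structures alone come on this step?

Let us begin with what the forecaster could see: the structures, the bonds that change, the level and the medium. It saw no number of the calculation. Here is the reaction as drawn: `O=C1/C(=C(/Nc2ccc3[c:4](nn(c3c2)CC=C)[Cl:8])C)C(=O)C=C(C)O1.[O-:1][c:3]1ccccc1>>C1(=O)/C(=C(\Nc2ccc3[c:4]([O:1][c:3]4ccccc4)nn(c3c2)CC=C)C)C(OC(C)=C1)=O.[Cl-:8]`.

The drawing shows an attack by an anion on a halogen-bearing aromatic carbon.

In the substrate C4 carries Cl8, and C4 belongs to the five-membered ring. In the phenoxide O1 carries the negative charge and is bonded to C3. The bond C4-O1 forms, C4-Cl8 breaks, and the chloride ion leaves.

Now follow the forecaster's thinking. The forecaster reasoned that phenoxide would be a weak nucleophile, which would raise the barrier. In the gas phase the forecaster expected the naked phenoxide to cling to polarised hydrogens on the substrate. The forecaster thought that the charge on the oxygen would have to spread into the ring at the transition state, so that binding would be lost. The forecaster reasoned that chloride would be a decent leaving group and that its departure would offset part of that cost.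

For the two bonds, a weak nucleophile on a poorly activated ring should give a transition state fairly late in the forming bond. The forecaster expected C4-O1 in the transition structure to be longer than in a finished aryl ether. It expected C4-Cl8 to be stretched as C4 pyramidalised and chloride began to leave.

Now we can turn to the calculation.

Both geometries and energies come from OrbMol v2, a neural network potential.

Energies are gas-phase electronic energy, counted from the partners' complex.

For the height of the step, the calculation arrives at a barrier of 34.0 kcal/mol, and the blind guess of 27.0 kcal/mol for the barrier came out 7.0 kcal/mol too low. The whole step comes with a reaction energy of -8.1 kcal/mol, between the path's two minima, the products staying together as one complex. The start is one located arrangement of the partners, in one conformer, which need not be the lowest.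

Next, the bonds, one at a time. GFN2-xTB yielded charges and Wiberg bond orders.

The saddle point shows a C4-O1 separation of 1.65 Å in the transition state, and the forecast of 1.80 Å for C4-O1 lay 0.15 Å too long. The same structure has a C4-O1 bond order of 0.63 and a C3-O1 bond order of 1.12. The product has C4-O1 measuring 1.35 Å at the path's product end.

On the side of the leaving chloride, the saddle point has a C4-Cl8 bond order of 0.81 at the saddle. The reactant has C4-Cl8 of length 1.72 Å at the start of the path. At the transition state we find C4-Cl8 measuring 1.84 Å at the saddle point, and the guess of 2.15 Å for C4-Cl8 proved 0.31 Å too long. The potential approximates ωB97M-V in def2-TZVPD. A correction fitted to DFT on similar steps lowered the energy of the saddle point by three tenths of a kcal/mol.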